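Start with the two starting molecules: `CC[S+:8]([CH-:2]c1cc(F)cc(F)c1)[CH2:4][CH3:7]` and `CC[S+:8]([CH-:2]CC(C)C)[CH2:4][CH3:7]`. In each, the sulfur S8 carries a formal positive charge and two ethyl groups, and the neighbouring carbon C2 carries a formal negative charge. The one change is the group on C2: 3,5-difluorophenyl in the first molecule, isobutyl in the second. That group therefore sits directly on an atom that gains a bond.

The reaction as drawn is `CC[S+:8]([CH2:4][CH3:7])[CH-:2]c1cc(F)cc(F)c1>>[CH2:7]=[CH2:4].CC[S:8][CH2:2]c1cc(F)cc(F)c1`. One ethyl group takes part: C4 sits on S8, and C7 is its methyl end, which carries H7. H7-C2 forms, H7-C7 breaks and C4-S8 breaks, so ethylene leaves and a neutral sulfide stays behind.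

What should the group on C2 do to the barrier? From the structures one would expect the isobutyl chain to leave the lone pair localized on C2. Such a carbon should be a very strong base. The forecaster reasoned that the aryl ring would delocalize that lone pair and that the two fluorine atoms would withdraw further density. It argued that this should lower the reactant minimum and reduce the basicity of C2. The forecaster reasoned that C2 would also lose conjugation as it binds H7. The forecaster expected the isobutyl member to have the lower barrier, and it guessed a figure for the gap.

Unless the sentence names something else, read every energy as electronic energy at ωB97M-V/def2-TZVP on geometries from B3LYP-D3(BJ)/def2-SVP in the gas phase and every barrier as measured from the reactant at its lowest located minimum. The blind forecast that the isobutyl member would have the lower barrier holds: the barrier in electronic energy above the reactant at its lowest located minimum at ωB97M-V/def2-TZVP//B3LYP-D3(BJ)/def2-SVP in the gas phase for the isobutyl member, 20.3 kcal/mol, is lower than that for the 3,5-difluorophenyl member, 24.6 kcal/mol. On the width of the gap, the blind forecast of 10.0 kcal/mol for the gap by which the isobutyl member would lie below the other, both barriers taken in electronic energy above the reactant at its lowest located minimum at ωB97M-V/def2-TZVP//B3LYP-D3(BJ)/def2-SVP in the gas phase, came out 5.7 kcal/mol too large.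

In the calculation, the barrier in electronic energy above the reactant at its lowest located minimum at ωB97M-V/def2-TZVP//B3LYP-D3(BJ)/def2-SVP in the gas phase of the 3,5-difluorophenyl member lies 4.3 kcal/mol above that of the isobutyl member. From the geometry calculations themselves, the barrier in electronic energy above the reactant at its lowest located minimum at B3LYP-D3(BJ)/def2-SVP in the gas phase for the 3,5-difluorophenyl member, 14.7 kcal/mol, is higher than that for the isobutyl member, 10.9 kcal/mol.

How does each transition state look, bond by bond? For this question, the charges are IAO charges and the bond orders are of Wiberg's kind, in the IAO basis, at B3LYP-D3(BJ)/def2-SVP. Begin with the hydrogen in transit, the atom that passes to the changed carbon. At the transition state of the 3,5-difluorophenyl member, H7-C7 and H7-C2 are about equally far along, and H7-C7 and H7-C2 are about equally far along at the transition state of the isobutyl member.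

The bond to sulfur comes next. At the transition state of the 3,5-difluorophenyl member, H7-C2 is less advanced than C4-S8, and C4-S8 is further along than H7-C2 at the transition state of the isobutyl member. Set beside H7-C7, C4-S8 is further along than H7-C7 at the transition state of the 3,5-difluorophenyl member, and C4-S8 is further along than H7-C7 at the transition state of the isobutyl member. Across the step as a whole, the two members are about the same in the mean share of their change in bond order that the three forming and breaking bonds have made, the charge on H7, the charge on C7 and the synchronicity, all at the transition state.

Where does each path end? Both members end in ethylene and a sulfide, and the calculation finds that the reaction energy in electronic energy between the separate, relaxed molecules of the two sides at ωB97M-V/def2-TZVP//B3LYP-D3(BJ)/def2-SVP in the gas phase for the isobutyl member, -25.9 kcal/mol, is lower than that for the 3,5-difluorophenyl member, -17.4 kcal/mol.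

Now the charges on the heavy atoms that react. At the atom that carries the group, the charge on C2 at the transition state of the 3,5-difluorophenyl member, -0.41 e, is more positive than that at the transition state of the isobutyl member, -0.46 e. At the carbon that leaves sulfur, the charge on C4 at the transition state of the isobutyl member, -0.34 e, is more negative than that at the transition state of the 3,5-difluorophenyl member, -0.30 e. At the sulfur itself, the charge on S8 at the transition state of the 3,5-difluorophenyl member, 0.38 e, is more negative than that at the transition state of the isobutyl member, 0.43 e.

Does the charge on S8 go along with the barrier?

In this pair the lower barrier in electronic energy above the reactant at its lowest located minimum at ωB97M-V/def2-TZVP//B3LYP-D3(BJ)/def2-SVP in the gas phase goes with the more positive charge on S8 at the transition state.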